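`O=[c:6]1[o:2][c:3](-c2ccc(-c3cccc(C(F)(F)F)c3)o2)[n:5][s:7]1`

In the structures as drawn, a furan ring sits on C3 and an exocyclic oxygen on C6: `O=[c:6]1[o:2][c:3](-c2ccc(-c3cccc(C(F)(F)F)c3)o2)[n:5][s:7]1>>O=[C:6]=[O:2].FC(F)(F)c1cccc(-c2ccc([C:3]#[N+:5][S-:7])o2)c1`. The step drawn here, read from left to right, is a loss of carbon dioxide from a 1,3,4-oxathiazol-2-one to a nitrile sulfide. The reactant is one molecule with three rings in a row: a five-membered heterocycle, a furan and a benzene ring. The heterocycle runs from C6 through O2, C3, N5 and S7 back to C6. C6 is a carbonyl carbon, bonded in the ring to O2 and to S7. C3 stands between O2 and N5, and its one substituent is the furan ring, attached through a carbon next to the furan oxygen. The other carbon next to that oxygen carries the benzene ring, and a trifluoromethyl group stands meta to the furan link on that benzene ring. No hydrogen sits on any atom of the heterocycle, and N5 and S7 bear no substituent.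

Two ring bonds break in this step, C3-O2 and S7-C6, and the heterocycle opens into two pieces. C6 leaves with O2 and the exocyclic oxygen as carbon dioxide, in which C6-O2 has risen to a double bond. The other piece keeps the furan on C3 and the nitrogen-sulfur bond, and C3-N5 rises to a triple bond. This piece ends in an open chain of C3, N5 and S7, with a formal positive charge on N5 and a formal negative charge on the terminal S7.

Barriers from the reactant at its lowest located minimum, in electronic energy, in the gas phase, on geometries optimised at B3LYP-D3(BJ)/def2-SVP. This step's barrier reads 35.6 kcal/mol at B3LYP/def2-SVP and 35.4 kcal/mol at B3LYP-D3(BJ)/def2-SVP, a move by -0.2 kcal/mol. Its class, 170 steps computed alike, has a median of -0.2 kcal/mol for that change, with eight of ten from -0.4 kcal/mol to -0.1 kcal/mol: this step lies inside that span. A small median move, -0.2 kcal/mol: what counts on a next step of this class computed alike is the allowance, 0.2 kcal/mol around the barrier at B3LYP/def2-SVP with the median added: it held in eight of ten or more of these steps. For this step the sum is 35.4 kcal/mol and the barrier at B3LYP-D3(BJ)/def2-SVP 35.4 kcal/mol: 0.0 kcal/mol apart, within the allowance; with nothing added the two barriers lie 0.2 kcal/mol apart; this step is one of the 170 steps counted. With the geometries unchanged, a better level, ωB97M-V/def2-TZVP, gives this step a barrier of 43.9 kcal/mol.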